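`CCC(=O)[CH2:4][C@@H:3](CC)[O:9][C:8](SC)=[S:2]>>CCC(=O)/[CH:4]=[CH:3]/CC.CS[C:8](=[O:9])[SH:2]`

`CC[C@H:3]([CH2:4]C(F)(F)F)[O:9][C:8](SC)=[S:2]>>CC/[CH:3]=[CH:4]/C(F)(F)F.CS[C:8](=[O:9])[SH:2]`

Each of the two reactions drawn here, read from left to right, is a Chugaev elimination.

One group separates the two structures: the propanoyl member carries a propanoyl group on C4, and the trifluoromethyl member carries a trifluoromethyl group on that same atom. C4 is itself a reacting atom, a methylene carbon that gives up its hydrogen H4. The rest of the drawn skeleton is common to both. Each reactant is a xanthate: the neighbouring carbon C3 bears an ethyl group and the oxygen O9, and O9 is joined to C8, which holds the thione sulfur S2 and a methylthio group. In both members H4-S2 forms, while H4-C4 and C3-O9 break. C4-C3 rises to a double bond, O9-C8 rises to a double bond, and C8-S2 drops to a single bond. At the transition state the reacting atoms form a ring of six atoms. Each member gives an alkene, drawn trans, with the ethyl group on C3 and the changed group on C4: an enone from the propanoyl member, a trifluoromethyl alkene from the trifluoromethyl member. The second product is common to both: a methyl dithiocarbonate in which C8 carries O9 as its carbonyl oxygen and S2 carries the former H4 as a thiol.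

The two barriers have the same kind of zero: the reactant at its lowest located minimum; two barriers that lie 1.0 kcal/mol or less apart count as too close to call; one set of geometries, from B3LYP-D3(BJ)/def2-SVP, serves both kinds of energy, and the harmonic frequencies come from there too; all barriers here come from one level, B3LYP-D3(BJ)/def2-SVP, in the gas phase; the free energies are for 298.15 K, each molecule taken as an ideal gas at 1 atm.

The barriers in electronic energy are 32.7 kcal/mol for the propanoyl member and 37.4 kcal/mol for the trifluoromethyl member: the propanoyl member has the lower barrier, by 4.7 kcal/mol.

The propanoyl member comes to a barrier of 27.0 kcal/mol in free energy, the trifluoromethyl member to one of 31.7 kcal/mol; the propanoyl member's is the lower by 4.7 kcal/mol.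

Going from electronic energy to free energy, the barrier of the propanoyl member moves by -5.7 kcal/mol, that of the trifluoromethyl member by -5.7 kcal/mol: taken as the trifluoromethyl member's barrier less the propanoyl member's, the gap is +4.7 kcal/mol before the change and after, the same to the tenth.

Taking the counted pairs of the class together, 119 pairs of 134 reactions, by size, the median move is 5.3 kcal/mol for a barrier and 0.7 kcal/mol for a gap, and eight gaps of ten move by 1.5 kcal/mol or less; where the gap is called in electronic energy, in 86 pairs, the order holds in free energy in 69, turns in none and is too close to call in 17; the class's count takes in this pair too.

For a further pair of this class, take the gap in electronic energy as the estimate of the gap in free energy, usually to within 1.5 kcal/mol; a barrier by itself moves by 5.3 kcal/mol in the median, at least twice as far as a gap (0.7 kcal/mol); none of these numbers says how accurate the harmonic treatment is.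

This pair's own move of the gap, 0.0 kcal/mol, lies within the 1.5 kcal/mol that covers eight cases of ten; the propanoyl member has the lower barrier in electronic energy and in free energy alike: the order holds.

How often such an estimate holds was counted on some computed cases of the class; for further cases it may hold less often.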